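I start with what is drawn. The dipole is `CC(=O)[CH:9]=[N+:6]=[N-:4]`: C9 bears one hydrogen and an acetyl group, then come N6 and the terminal N4. The alkene is `[CH2:2]=[C:8](C)SC`: C2 is a bare methylene end, C8 bears a methyl group and a methylthio group. The product is `CS[C@:8]1(C)[CH2:2][C@H:9](C(C)=O)[N:6]=[N:4]1`, a ring of five atoms. C9-C2 forms. N4-C8 forms. C2-C8 drops to a single bond, and C9-N6 drops to a single bond too.

What would one expect from this alone? The forecaster reasoned that the acetyl group makes the dipole the electron-poor partner, while the sulfur and methyl groups should push density toward C2. It thought that positive charge on C8 would be steadied by the sulfur lone pairs. The forecaster judged that the approach of N4 to a carbon becoming quaternary should cost something. For the reaction energy, the forecaster argued that trading two pi bonds for two sigma bonds should release energy, and that lost conjugation on both partners would take some of it back.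

Now I need an energy, and a convention: barriers are counted from the separated molecules; unless something else is named they are given in electronic energy, in the gas phase, at ωB97M-V/def2-TZVP//B3LYP-D3(BJ)/def2-SVP. For this saddle point I get an 18.2 kcal/mol barrier in electronic energy above the separated molecules at ωB97M-V/def2-TZVP//B3LYP-D3(BJ)/def2-SVP in the gas phase. On the height: the blind forecast of 16.0 kcal/mol for the barrier in electronic energy above the separated molecules at ωB97M-V/def2-TZVP//B3LYP-D3(BJ)/def2-SVP in the gas phase came out 2.2 kcal/mol too low. The blind forecast of -33.0 kcal/mol for the reaction energy in electronic energy between the separate, relaxed molecules of the two sides at ωB97M-V/def2-TZVP//B3LYP-D3(BJ)/def2-SVP in the gas phase came out 1.2 kcal/mol too high, which counts as a hit.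

Next I change the kind of energy, step by step. With zero-point energy the climb becomes a 19.6 kcal/mol barrier in electronic energy with zero-point energy above the separated molecules at ωB97M-V/def2-TZVP//B3LYP-D3(BJ)/def2-SVP in the gas phase. The enthalpy version is a 19.0 kcal/mol barrier in enthalpy above the separated molecules at ωB97M-V/def2-TZVP//B3LYP-D3(BJ)/def2-SVP in the gas phase. Then free energy: I find a 33.0 kcal/mol barrier in free energy (harmonic, 1 atm) above the separated molecules at ωB97M-V/def2-TZVP//B3LYP-D3(BJ)/def2-SVP in the gas phase.

Soft vibrations need care. After Grimme, each vibration's entropy lies between that of a harmonic oscillator and that of a free rotor, closer to the rotor the softer the vibration, while zero-point energy and enthalpy stay harmonic. That treatment gives a 33.3 kcal/mol barrier in free energy (low modes after Grimme, 1 atm) above the separated molecules at ωB97M-V/def2-TZVP//B3LYP-D3(BJ)/def2-SVP in the gas phase. I switch the standard state and, with harmonic modes, arrive at a 31.1 kcal/mol barrier in free energy (harmonic, 1 M) above the separated molecules at ωB97M-V/def2-TZVP//B3LYP-D3(BJ)/def2-SVP in the gas phase.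

Last, the starting point. The two partners form a complex, and from there the same saddle point means a 23.4 kcal/mol barrier in electronic energy above the complex of the two partners at ωB97M-V/def2-TZVP//B3LYP-D3(BJ)/def2-SVP in the gas phase. In free energy the count from that zero is a 27.1 kcal/mol barrier in free energy (harmonic, 1 M) above the complex of the two partners at ωB97M-V/def2-TZVP//B3LYP-D3(BJ)/def2-SVP in the gas phase.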